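`C[N+:5](=[CH2:2])[C-:4](c1cccnc1)[CH:8]=[C:10](C)[CH3:6]>>C[N:5]([CH3:2])/[C:4](c1cccnc1)=[CH:8]\[C:10](C)=[CH2:6]`

`CC[C-:4]([N+:5](C)=[CH2:2])[CH:8]=[C:10](C)[CH3:6]>>CC/[C:4]([N:5](C)[CH3:2])=[CH:8]/[C:10](C)=[CH2:6]`

Taken from left to right as drawn, each of the two reactions is a [1,6] shift of hydrogen from a methyl group, cis to the dipole on the far carbon of the vinyl group, to the methylene end of a vinyl azomethine ylide, giving an N-methyl-1-aminodiene.

One swap separates the two: the group on C4 is a 3-pyridyl ring in the 3-pyridyl member and an ethyl chain in the ethyl member. Left-hand side, both members: the vinyl azomethine ylide. N5 carries a formal positive charge and a methyl group, and the methylene carbon C2 is double-bonded to it. C4 carries the formal negative charge and links N5 to the vinyl carbon C8. C10 bears two methyl groups, and one of them, C6, holds H6. Right-hand side, both members: an uncharged aminodiene, with C2 now a methyl group on N5 and the diene running C4, C8, C10, C6.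

In both members, H6-C2 forms and H6-C6 breaks. C6-C10 rises to a double bond, C8-C4 rises to a double bond, C10-C8 drops to a single bond and N5-C2 drops to a single bond.

The changed group sits directly on C4, an atom whose bonds change. On the left-hand side that is the carbon with the negative charge; on the right-hand side it is the diene end that carries N5. C4 stands two bonds from C2 and three bonds from C6.

The structures of reactants and products were optimised once, in the gas phase, and both media use them; a difference of 1.0 kcal/mol or less is too close to call; above that, the lower reaction energy is the more negative or less positive one; the four reaction energies are electronic energies, computed at B3LYP-D3(BJ)/def2-SVP; a reaction energy is, for both members, the difference between the reactant and the product, each at its lowest located minimum, left-hand side subtracted from right-hand side.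

The 3-pyridyl member has a reaction energy of -18.0 kcal/mol in the gas phase, the ethyl member one of -20.5 kcal/mol, so that the ethyl member lies 2.5 kcal/mol lower.

In a conductor-like polarizable continuum model of acetonitrile, -17.0 kcal/mol is computed as the reaction energy of the 3-pyridyl member, -20.5 kcal/mol as that of the ethyl member: the ethyl member is lower in reaction energy by 3.5 kcal/mol.

On paper, the ethyl member's reaction forwards and the 3-pyridyl member's backwards add up to an exchange, whose energy is the ethyl member's reaction energy less the 3-pyridyl member's.

The shifts from the gas phase to the conductor-like model of acetonitrile are +1.0 kcal/mol (the 3-pyridyl member) and 0.0 kcal/mol (the ethyl member); the difference between the two changes by 1.0 kcal/mol, from -2.5 kcal/mol to -3.5 kcal/mol.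

For 58 counted pairs from 63 reactions of the class, a pair's difference changes by a median of 1.3 kcal/mol, against 0.8 kcal/mol for a reaction energy alone, both as sizes; in eight pairs out of ten the change is 2.0 kcal/mol or less; of 51 pairs with a lower member in the gas phase, that member is still the lower in the conductor-like model of acetonitrile in 51, the other one in none, and the call is too close in none; the pairs counted for the class include this pair.

Given a further pair from this class, the difference in the gas phase serves as the estimate in the conductor-like model of acetonitrile, to within 2.0 kcal/mol eight times out of ten; the ranking is kept in 51 of 51 ranked pairs; single reaction energies are shifted no more than differences in this class: 0.8 kcal/mol against 1.3 kcal/mol in the median; the 2.0 kcal/mol reflects how the differences scatter, not how accurate the continuum model is.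

For this pair the rule is off by 1.0 kcal/mol, a miss within the 2.0 kcal/mol that covers eight pairs in ten; in the gas phase as in the conductor-like model of acetonitrile, the lower reaction energy belongs to the ethyl member.

How often such an estimate holds was counted on some computed cases of the class; for further cases it may hold less often.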